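`N#CC[N+:9]([B-:5](Cl)(Cl)[CH2:8][CH:2]=[CH2:1])=[CH2:6]`

Let us start with what the drawing gives us. Boron B5 carries two chlorines and an allyl group, attached through C8. B5 is also bonded to N9, and N9 carries a cyanomethyl group and a double bond to the methylene carbon C6. The formal charges are minus on B5 and plus on N9. At the other end of the allyl group sits the methylene carbon C1, double-bonded to C2.

We write the whole thing out: `N#CC[N+:9]([B-:5](Cl)(Cl)[CH2:8][CH:2]=[CH2:1])=[CH2:6]>>N#CC[N:9]([B:5](Cl)Cl)[CH2:6][CH2:1][CH:2]=[CH2:8]`.

As drawn, from left to right, this step is a transfer of the allyl group from boron to the imine carbon within the adduct of an allylborane with an imine, over a ring of six, giving an aminoborane.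

Let us read the changes off the two sides. C1-C6 forms and C8-B5 breaks. C2-C8 rises to a double bond, C1-C2 drops to a single bond, and N9-C6 drops to a single bond. On the right, the formal charges are gone, B5 still holds its two chlorines, and C8 has become a methylene end. At the saddle point the reacting atoms form a ring of six atoms, in a chair.

So we have one saddle point, and we can ask several things about its barrier. How high is it? From which point do we count? What becomes of the number when the structures stay and the level of theory changes? And what becomes of it inside a continuum model?

We need a convention on the board: unless the sentence names something else, read every energy as electronic energy at ωB97M-V/def2-TZVP on geometries from B3LYP-D3(BJ)/def2-SVP in the gas phase and every barrier as measured from the reactant at its lowest located minimum. For this saddle point the calculation gives a barrier that comes to 6.9 kcal/mol in electronic energy above the reactant at its lowest located minimum at ωB97M-V/def2-TZVP//B3LYP-D3(BJ)/def2-SVP in the gas phase.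

Now the starting point of the count. The minimum at the reactant end of the path is a starting point of its own. Our second number for this saddle point is a barrier that comes to 4.1 kcal/mol in electronic energy above the minimum at the reactant end of the path at ωB97M-V/def2-TZVP//B3LYP-D3(BJ)/def2-SVP in the gas phase.

Next we hold the structures still and change the level. One set of structures, the saddle point and the minima on both sides as optimised at B3LYP-D3(BJ)/def2-SVP, gives a barrier in electronic energy above the reactant at its lowest located minimum in the gas phase of 2.9 kcal/mol at B3LYP-D3(BJ)/def2-SVP, 3.9 kcal/mol at M06-2X/6-31G(d), 1.4 kcal/mol at PBE0-D3(BJ)/def2-SVP and 6.9 kcal/mol at ωB97M-V/def2-TZVP. Let us take the shifts one at a time. For the first pair, from B3LYP-D3(BJ)/def2-SVP to M06-2X/6-31G(d)//B3LYP-D3(BJ)/def2-SVP the barrier, counted from the reactant at its lowest located minimum, moves by 1.0 kcal/mol: the two values count as about the same; both barriers are in electronic energy in the gas phase. For the next pair, from B3LYP-D3(BJ)/def2-SVP to PBE0-D3(BJ)/def2-SVP//B3LYP-D3(BJ)/def2-SVP the barrier, counted from the reactant at its lowest located minimum, falls by 1.5 kcal/mol; both barriers are in electronic energy in the gas phase.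

We now surround the structures with a continuum. The barrier, counted from the reactant at its lowest located minimum, moves by 0.2 kcal/mol on the way from the gas phase into a conductor-like polarizable continuum model of acetonitrile, at B3LYP-D3(BJ)/def2-SVP, in electronic energy: the two values count as about the same, and the barrier, counted from the reactant at its lowest located minimum, moves by 0.0 kcal/mol on the way from the gas phase into the SMD (solvation model based on density) continuum model of acetonitrile, at B3LYP-D3(BJ)/def2-SVP, in electronic energy: the two values count as about the same. Turning to a second medium, the barrier, counted from the reactant at its lowest located minimum, moves by 0.2 kcal/mol on the way from the gas phase into a conductor-like polarizable continuum model of toluene, at B3LYP-D3(BJ)/def2-SVP, in electronic energy: the two values count as about the same, and the barrier, counted from the reactant at its lowest located minimum, moves by 0.2 kcal/mol on the way from the gas phase into the SMD (solvation model based on density) continuum model of toluene, at B3LYP-D3(BJ)/def2-SVP, in electronic energy: the two values count as about the same.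

Where does the step lead? The step has a reaction energy of -25.5 kcal/mol in electronic energy between the minima at the two ends of the path at B3LYP-D3(BJ)/def2-SVP in the gas phase. It also has a reaction energy of -26.1 kcal/mol in electronic energy between the minima at the two ends of the path at ωB97M-V/def2-TZVP//B3LYP-D3(BJ)/def2-SVP in the gas phase.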